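Student: If I quote a barrier for this loss of sulfur dioxide, how does the number depend on the level at which the energy is evaluated?

Tutor: Begin with the molecule as drawn, `CO[C:2]1=[CH:9][CH2:1][O:7][S@:4](=O)[CH2:3]1`. It is a ring of six atoms: C1, O7, S4, C3, C2 and C9. The sulfur S4 carries one oxygen outside the ring and is bonded inside it to O7 and to the methylene carbon C3. C2 bears a methoxy group and is drawn with a double bond to C9. C1 is a methylene carbon between C9 and O7.

The products are `[CH2:1]=[CH:9][C:2](=[CH2:3])OC` and `O=[S:4]=[O:7]`. To get there, C3-S4 breaks and C1-O7 breaks. C3-C2 rises to a double bond, C9-C1 rises to a double bond, and O7-S4 rises to a double bond. C2-C9 drops to a single bond. At the saddle point the reacting atoms form a ring of six atoms, and its shape is endo.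

The saddle point and the minima on both sides were optimised at B3LYP-D3(BJ)/def2-SVP; every other level is a single point on those structures. A word on conventions is needed now: unless something else is named, an energy here is an electronic energy at B3LYP-D3(BJ)/def2-SVP in the gas phase, and a barrier is counted from the reactant at its lowest located minimum.

What does leaving the geometry's own level do to the barrier? I take the levels by name, one after another. To start, in electronic energy in the gas phase, the change from B3LYP-D3(BJ)/def2-SVP to B3LYP/6-31G(d)//B3LYP-D3(BJ)/def2-SVP moves the barrier, counted from the reactant at its lowest located minimum, by 0.5 kcal/mol, which counts as about the same. Next, with the small basis set kept, in electronic energy in the gas phase, the change from B3LYP-D3(BJ)/def2-SVP to ωB97X-D/def2-SVP//B3LYP-D3(BJ)/def2-SVP raises the barrier, counted from the reactant at its lowest located minimum, by 7.0 kcal/mol. Then comes another basis set: in electronic energy in the gas phase, the change from B3LYP-D3(BJ)/def2-SVP to ωB97X-D/6-311+G(d,p)//B3LYP-D3(BJ)/def2-SVP raises the barrier, counted from the reactant at its lowest located minimum, by 4.3 kcal/mol. For the triple-zeta set, in electronic energy in the gas phase, the change from B3LYP-D3(BJ)/def2-SVP to ωB97X-D/def2-TZVP//B3LYP-D3(BJ)/def2-SVP raises the barrier, counted from the reactant at its lowest located minimum, by 2.7 kcal/mol. Finally, in electronic energy in the gas phase, the change from B3LYP-D3(BJ)/def2-SVP to ωB97M-V/def2-TZVP//B3LYP-D3(BJ)/def2-SVP raises the barrier, counted from the reactant at its lowest located minimum, by 3.5 kcal/mol.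

How high is the barrier itself at each of them? At the geometry's own level the calculation finds a barrier in electronic energy above the reactant at its lowest located minimum at B3LYP-D3(BJ)/def2-SVP in the gas phase that comes to 17.9 kcal/mol. The first single point yields a barrier in electronic energy above the reactant at its lowest located minimum at B3LYP/6-31G(d)//B3LYP-D3(BJ)/def2-SVP in the gas phase that comes to 18.4 kcal/mol. The next one has a barrier in electronic energy above the reactant at its lowest located minimum at ωB97X-D/def2-SVP//B3LYP-D3(BJ)/def2-SVP in the gas phase that comes to 24.9 kcal/mol. After it stands a barrier in electronic energy above the reactant at its lowest located minimum at ωB97X-D/6-311+G(d,p)//B3LYP-D3(BJ)/def2-SVP in the gas phase that comes to 22.2 kcal/mol. The fifth entry is a barrier in electronic energy above the reactant at its lowest located minimum at ωB97X-D/def2-TZVP//B3LYP-D3(BJ)/def2-SVP in the gas phase that comes to 20.6 kcal/mol. The series closes with a barrier in electronic energy above the reactant at its lowest located minimum at ωB97M-V/def2-TZVP//B3LYP-D3(BJ)/def2-SVP in the gas phase that comes to 21.4 kcal/mol.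

And what separates the two sides of the reaction? The optimised structures show a reaction energy in electronic energy between the separate, relaxed molecules of the two sides at B3LYP-D3(BJ)/def2-SVP in the gas phase that comes to 14.3 kcal/mol. The single points come in the same order, beginning with a reaction energy in electronic energy between the separate, relaxed molecules of the two sides at B3LYP/6-31G(d)//B3LYP-D3(BJ)/def2-SVP in the gas phase that comes to 7.5 kcal/mol. Then there is a reaction energy in electronic energy between the separate, relaxed molecules of the two sides at ωB97X-D/def2-SVP//B3LYP-D3(BJ)/def2-SVP in the gas phase that comes to 16.3 kcal/mol. It is succeeded by a reaction energy in electronic energy between the separate, relaxed molecules of the two sides at ωB97X-D/6-311+G(d,p)//B3LYP-D3(BJ)/def2-SVP in the gas phase that comes to 12.3 kcal/mol. The computed value after that is a reaction energy in electronic energy between the separate, relaxed molecules of the two sides at ωB97X-D/def2-TZVP//B3LYP-D3(BJ)/def2-SVP in the gas phase that comes to 6.6 kcal/mol. The remaining single point has a reaction energy in electronic energy between the separate, relaxed molecules of the two sides at ωB97M-V/def2-TZVP//B3LYP-D3(BJ)/def2-SVP in the gas phase that comes to 8.7 kcal/mol.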